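`CC[N:2]=[N+:1]=[N-:7].C[C:4](C(=O)C(F)(F)F)=[CH2:3]`

When the group on N2 of an azide is exchanged, what in the computed cycloaddition changes along with the barrier, if anything does? A careful reader starts by fixing what is being compared. Take one member as drawn: `CC[N:2]=[N+:1]=[N-:7].C[C:4](C(=O)C(F)(F)F)=[CH2:3]>>CC[N:2]1[N:1]=[N:7][CH2:3][C@:4]1(C)C(=O)C(F)(F)F`. The azide `CC[N:2]=[N+:1]=[N-:7]` meets the ketone `[CH2:3]=[C:4](C)C(=O)C(F)(F)F`, and the product `CC[N:2]1[N:1]=[N:7][CH2:3][C@:4]1(C)C(=O)C(F)(F)F` carries a new ring of five atoms. The labels need reading with care. N2, N1 and N7 are the three nitrogens of the azide, C3 is the methylene end of the double bond, and C4 is the carbon that bears the methyl group and the carbonyl group with its trifluoromethyl group. Two bonds form in every member, N2-C4 and N7-C3. C4-C3 drops to a single bond, and N2-N1 drops to a single bond. In all four members the reacting atoms form a ring of five atoms at the transition state.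

What, then, differs? One position: the group on N2. The ketone stays as it is. Beside the ethyl azide already drawn, the series holds the allyl azide `C=CC[N:2]=[N+:1]=[N-:7]`, the methoxymethyl azide `COC[N:2]=[N+:1]=[N-:7]` and the vinyl azide `C=C[N:2]=[N+:1]=[N-:7]`. In the ethyl, allyl and methoxymethyl members the atom bound to N2 is a methylene carbon, and these three form one group as drawn. Beyond that carbon stands a methyl group in the ethyl member, a carbon-carbon double bond in the allyl member, and an oxygen with its methyl group in the methoxymethyl member. In the vinyl member the atom bound to N2 is itself a carbon of a double bond, and that member stands apart as drawn. Every change therefore sits directly on one of the two nitrogens that take a new bond.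

Does such a change reach the barrier, and by how much? The terms come before any energy: energies are given in electronic energy at ωB97M-V/def2-TZVP//B3LYP-D3(BJ)/def2-SVP in the gas phase and a barrier is counted from the separated molecules, unless something else is named. The members are best taken in pairs. In one pair, the barrier in electronic energy above the separated molecules at ωB97M-V/def2-TZVP//B3LYP-D3(BJ)/def2-SVP in the gas phase for the ethyl member, 16.7 kcal/mol, and that for the allyl member, 16.7 kcal/mol, are about the same. In the other, the barrier in electronic energy above the separated molecules at ωB97M-V/def2-TZVP//B3LYP-D3(BJ)/def2-SVP in the gas phase for the methoxymethyl member, 17.5 kcal/mol, and that for the vinyl member, 18.0 kcal/mol, are about the same. How wide is the whole spread? The four members span a range of 1.3 kcal/mol between the lowest and the highest value of the barrier in electronic energy above the separated molecules at ωB97M-V/def2-TZVP//B3LYP-D3(BJ)/def2-SVP in the gas phase in the series. Beside it stands a range of 2.1 kcal/mol between the lowest and the highest value of the barrier in electronic energy above the separated molecules at B3LYP-D3(BJ)/def2-SVP in the gas phase in the series.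

Now the other end of the path: what does each ring product lie at, relative to its reactants? The calculation places the first at a reaction energy of -26.1 kcal/mol in electronic energy between the separate, relaxed molecules of the two sides at ωB97M-V/def2-TZVP//B3LYP-D3(BJ)/def2-SVP in the gas phase for the ethyl member. Next comes a reaction energy of -27.3 kcal/mol in electronic energy between the separate, relaxed molecules of the two sides at ωB97M-V/def2-TZVP//B3LYP-D3(BJ)/def2-SVP in the gas phase for the allyl member. Then comes a reaction energy of -28.7 kcal/mol in electronic energy between the separate, relaxed molecules of the two sides at ωB97M-V/def2-TZVP//B3LYP-D3(BJ)/def2-SVP in the gas phase for the methoxymethyl member. The last of the four is a reaction energy of -27.7 kcal/mol in electronic energy between the separate, relaxed molecules of the two sides at ωB97M-V/def2-TZVP//B3LYP-D3(BJ)/def2-SVP in the gas phase for the vinyl member.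

A further thing has to be known: where on the path does the saddle point stand, and how do the two new bonds share the change? The words need defining before any bond is judged: by bond order is meant the Wiberg bond order in the IAO basis, by charge the IAO charge, at B3LYP-D3(BJ)/def2-SVP. On the position of the saddle point, the transition state is early in all four members. Each member then needs its own two readings. N2-C4 stands at 30% of its change in bond order at the transition state of the ethyl member, and N7-C3 stands at 46% of its change in bond order. Put as a plain statement, at the transition state of the ethyl member, N7-C3 is further along than N2-C4. For the next member, N2-C4 stands at 30% of its change in bond order at the transition state of the methoxymethyl member, and N7-C3 stands at 47% of its change in bond order. Likewise, at the transition state of the methoxymethyl member, N2-C4 is less advanced than N7-C3. Then N2-C4 stands at 30% of its change in bond order at the transition state of the allyl member, and N7-C3 stands at 45% of its change in bond order. Then N2-C4 stands at 29% of its change in bond order at the transition state of the vinyl member, and N7-C3 stands at 46% of its change in bond order.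

Charges remain, one atom at a time. What charge sits on N7, the nitrogen at the other end of the azide from the varied group? In rising order of the charge on N7 at the transition state: the ethyl member, -0.17 e, and the allyl member, -0.16 e, and the methoxymethyl member, -0.16 e, about the same; the vinyl member, -0.13 e. And what of N2, the nitrogen that bears the varied group? The optimised structures show N2 with a charge of -0.19 e at the transition state of the ethyl member and N2 with a charge of -0.19 e at the transition state of the allyl member. Beside these stand N2 with a charge of -0.22 e at the transition state of the methoxymethyl member and N2 with a charge of -0.17 e at the transition state of the vinyl member.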